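Which bonds have to be made and broken here, and between which named atoms? You can read them off the reaction as drawn: `CO[CH2:1][C@H:7](C)[O:9][C:5](SC)=[S:6]>>CO/[CH:1]=[CH:7]\C.CS[C:5](=[O:9])[SH:6]`. The step drawn here, read from left to right, is a Chugaev elimination.

Take the left side. The reactant is a dithiocarbonate ester, in which O9 links C7 to the thiocarbonyl carbon C5, and C5 carries a double bond to S6. C7 is a stereocentre bearing a methyl group. C1, next to it, bears a methoxy group and H1, and a methylthio group sits on C5.

And the right side? H1-S6 forms, while H1-C1 and C7-O9 break. C1-C7 rises to a double bond, O9-C5 rises to a double bond, and C5-S6 drops to a single bond. Count the atoms H1, C1, C7, O9, C5 and S6: at the transition state these reacting atoms form a ring of six.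

Which molecules do you have on the right? One is an enol ether, and the drawing places its methoxy and methyl groups cis across the new double bond. What has become of the stereocentre? C7 is an alkene carbon on this side and no stereocentre. The other molecule is a dithiocarbonic acid monoester, with C5 as a carbonyl carbon and S6 as a thiol sulfur holding the former H1.

In this class one molecule becomes two; the level is B3LYP-D3(BJ)/def2-SVP in the gas phase, for geometries and harmonic frequencies too; a reaction energy here is the product side's energy less the reactant side's, taken between the separate, relaxed molecules of the two sides. The electronic reaction energy of this step, 12.4 kcal/mol, becomes 7.2 kcal/mol with zero-point energy: the correction amounts to -5.2 kcal/mol. Zero-point energy is what vibrations hold even at absolute zero; two molecules made from one have fewer vibrations together than the one had. For the 8,144 computed steps of whatever class in which one molecule becomes two, the largest with 24 non-hydrogen atoms, the corrections centre on a median of -3.8 kcal/mol, with four in five between -5.0 kcal/mol and -2.4 kcal/mol; for a step whose class is not counted, that gives: electronic reaction energy less 3.8 kcal/mol, margin 1.4 kcal/mol. Counting this class alone, 152 steps give a median correction of -5.0 kcal/mol, four in five between -5.5 kcal/mol and -4.5 kcal/mol; this step's own correction lies inside that range. With the class known, take 5.0 kcal/mol off a further step's electronic reaction energy to get the one with zero-point energy, with a margin of 0.5 kcal/mol (how far that range reaches from its median); such a margin covers the correction alone and says nothing of how accurate either reaction energy is. This step by the coarser rule: 8.6 kcal/mol, against 7.2 kcal/mol from the calculation, a gap of 1.4 kcal/mol, inside that rule's margin of 1.4 kcal/mol. Worked with the class's median, 12.4 kcal/mol less 5.0 kcal/mol comes to 7.4 kcal/mol, 0.2 kcal/mol from the computed 7.2 kcal/mol, inside the class's margin of 0.5 kcal/mol; the nearer estimate is the class's.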